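Two groups face each other in `[BH3-:7][NH3+:1].N#Cc1ccc(C[CH:3]=[O:9])cc1>>[BH2:7][NH2:1].N#Cc1ccc(C[CH2:3][OH:9])cc1`: a boron-nitrogen unit on the left and an aldehyde group at the end of a side chain. As drawn, from left to right, this step is a transfer of two hydrogens from an amine borane to a carbonyl group.

The amine borane has two heavy atoms, B7 and N1, joined by a single bond. B7 carries three hydrogens and a formal negative charge, and N1 carries three hydrogens and a formal positive charge. Of these hydrogens, H7 is bonded to B7 and H1 is bonded to N1, and these are the two that change partners. The second molecule has a benzene ring of six carbons with two groups para to each other: a cyano group on one ring carbon, and on the opposite ring carbon a methylene group that leads to the aldehyde carbon C3. C3 bears that methylene group, one hydrogen and a double bond to O9, and O9 bears nothing else. The ring and the cyano group are bystanders as drawn, and none of their bonds changes.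

The B7-H7 bond breaks and the H7-C3 bond forms, so H7 passes from boron to carbon. The H1-N1 bond breaks and the H1-O9 bond forms, so H1 passes from nitrogen to oxygen. The C3-O9 bond drops to a single bond. What is new on the right is an alcohol group: C3 now bears two hydrogens beside the methylene group, and O9 bears the former H1. B7 and N1 each bear two hydrogens, are still joined, and carry no formal charge.

Barriers from the complex of the two partners, in electronic energy, in the gas phase, on geometries optimised at B3LYP-D3(BJ)/def2-SVP. A complex of the two molecules lies 12.2 kcal/mol below them at M06-2X/def2-TZVP, and the saddle point 1.7 kcal/mol below them: counted from the separated molecules the barrier would be negative, so the barriers here count from the complex. +2.1 kcal/mol: by so much this step's barrier moves from M06-2X/def2-TZVP, 10.5 kcal/mol, to ωB97M-V/def2-TZVP, 12.6 kcal/mol. Eight of ten of the 155 steps of its class computed alike show a move between +1.7 kcal/mol and +2.9 kcal/mol, with a median of +2.3 kcal/mol: this step lies inside that span. In eight of ten or more of these steps the class's median, added to the barrier at M06-2X/def2-TZVP, gave the barrier at ωB97M-V/def2-TZVP to within 0.6 kcal/mol: on a next step of the class computed alike allow for that much. On this step itself 10.5 kcal/mol with the median added gives 12.8 kcal/mol, 0.2 kcal/mol from the 12.6 kcal/mol at ωB97M-V/def2-TZVP: within that allowance; without the median added the miss is 2.1 kcal/mol; this step is one of the 155 steps counted.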